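Let us write the reaction on the board: `C#C[C:5](=[O:10])[NH:4][C:6](C)(C)[CH2:1][OH:8]>>C#C[C:5]1([OH:10])[NH:4][C:6]1(C)C.[O:8]=[CH2:1]`. We start on the left and walk along the chain. C5 is the carbonyl carbon of an amide group: it carries O10 as its carbonyl oxygen, an alkynyl group and N4. N4 carries one hydrogen and links C5 to C6. C6 is a quaternary carbon, with two methyl groups, N4 and C1 on it. C1 is a methylene carbon that bears the hydroxyl oxygen O8, and H8 is the hydroxyl hydrogen on O8.

Now we look at the right side of the arrow. One molecule there is formaldehyde, built from C1 and O8. The other molecule holds a three-membered ring of two carbons and a nitrogen. In that molecule C5 carries a hydroxyl group and the alkynyl group, and it is bonded to both N4 and C6. C6 still has its two methyl groups.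

So we can read the list of changes straight off the drawing. Two bonds form, C6-C5 and O10-H8. Two bonds break, C6-C1 and O8-H8. C1-O8 rises to a double bond, and C5-O10 drops to a single bond. At the transition state six of the seven named atoms form a ring.

What would we say from the drawing alone? The forecaster reasoned that closing C6 onto C5 across N4 would demand severe bending at the nitrogen. It argued that the new carbon-carbon bond would be a poor one, and that a proton moving between the two oxygens would be cheap. The forecaster expected H8 to travel from O8 to O10 ahead of any real bonding between C6 and C5. It expected a path in two stages, with the proton shift and the cleavage of C6-C1 making up the opening stage and the ring closure making up the second. The forecaster concluded that the overall change would be unfavourable, and that the transition state would be late and closer to the ring product than to the open reactant. The forecaster expected the price of the ring to be paid on the way up, and it guessed a figure for the barrier.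

Now we follow the path in the calculation. The level is B3LYP-D3(BJ)/def2-SVP in the gas phase and the energies are given in electronic energy, unless something else is named; a barrier is counted from the minimum at the reactant end of the path. The bond orders are of Wiberg's kind, in the IAO basis.

Let us look at the four bonds that carry the reaction: C6-C5, O10-H8, C6-C1 and O8-H8. At 3% of the stretch of the path in which the bonds change the electronic energy at B3LYP-D3(BJ)/def2-SVP in the gas phase is 52.7 kcal/mol above the minimum at the reactant end of the path, with C6-C5 at 2.16 Å (bond order 0.08), O10-H8 at 1.67 Å (0.10), C6-C1 at 1.87 Å (0.81), O8-H8 at 0.98 Å (0.77).

Where does the saddle point lie? The transition state lies at 50% of the stretch of the path in which the bonds change. The blind forecast that the transition state would be late does not hold: judged by how far the bond changes have come, the transition state is central.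

How high is it? The calculation gives a 79.5 kcal/mol barrier in electronic energy above the minimum at the reactant end of the path at B3LYP-D3(BJ)/def2-SVP in the gas phase. Right beside it stands an 82.5 kcal/mol barrier in electronic energy above the minimum at the reactant end of the path at ωB97M-V/def2-TZVP//B3LYP-D3(BJ)/def2-SVP in the gas phase. The blind forecast of 52.0 kcal/mol for the barrier in electronic energy above the minimum at the reactant end of the path at B3LYP-D3(BJ)/def2-SVP in the gas phase was 27.5 kcal/mol too low.

Next we watch H8 between its two oxygens. Along the path O8-H8 and O10-H8 change together. Here O10-H8 is half changed at 49% of the stretch of the path in which the bonds change, and O8-H8 is half changed at 49% of that stretch.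

We turn to the two bonds at C6. C6-C5 is half changed at 52% of that stretch, and C6-C1 is half changed at 43% of that stretch. The blind forecast that O10-H8 would change before C6-C5 along the path stays open: the calculation does not settle it.

And the overall shape of the path? The forecast that the path would run in two stages does not hold: the path has a single stage.

Now we go over the saddle and read the same four bonds once more. At 98% of the stretch of the path in which the bonds change the electronic energy at B3LYP-D3(BJ)/def2-SVP in the gas phase is 62.3 kcal/mol above the minimum at the reactant end of the path, with C6-C5 at 1.61 Å (bond order 0.81), O10-H8 at 0.98 Å (0.76), C6-C1 at 2.59 Å (0.05), O8-H8 at 1.70 Å (0.10).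

The point at 98% of that stretch is not the path's end: its energy stands 11.7 kcal/mol above the minimum at the product end of the path. Finally we have a reaction energy in electronic energy between the minima at the two ends of the path at B3LYP-D3(BJ)/def2-SVP in the gas phase that comes to 50.6 kcal/mol.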